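`C[S@:5]([CH2:4][CH:3]=[CH2:8])=[N:1]S(=O)(=O)c1cccnc1`

Start from the drawing. S5 carries three things: a methyl group, an allyl chain attached through C4, and a double bond to N1. N1 carries the sulfonyl group, and that group carries the pyridine ring. In the chain, C3 stands between C4 and the terminal alkene carbon C8. The step as drawn: `C[S@:5]([CH2:4][CH:3]=[CH2:8])=[N:1]S(=O)(=O)c1cccnc1>>C[S:5][N:1](S(=O)(=O)c1cccnc1)[CH2:8][CH:3]=[CH2:4]`. As drawn, from left to right, this step is a [2,3] rearrangement of an allyl sulfilimine to an N-allyl sulfenamide. Reading the two sides against each other, C8-N1 forms and C4-S5 breaks. C3-C4 rises to a double bond and C8-C3 drops to a single bond. On the right, S5 keeps its methyl group and has a single bond to N1, while N1 holds the sulfonyl group and the allyl chain, now attached at C8.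

How hard should this be? The forecaster reasoned that N1 would be the nucleophilic end of a polarized sulfur-nitrogen ylide. The forecaster argued, mistakenly, that the sulfonyl group should dampen that nucleophilicity only slightly; a sulfonyl group on nitrogen is a strong acceptor and dampens it greatly. The forecaster pictured a well-organized transition state with an already weak sulfur-carbon bond to break. The forecaster concluded that the rearrangement should go easily. The forecaster reasoned that the step would trade a polarized sulfur-nitrogen double bond and a sulfur-carbon single bond for a normal sulfur-nitrogen single bond and a strong carbon-nitrogen single bond. The forecaster argued that relief of the charge separation and the new carbon-nitrogen bond should make the step clearly downhill.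

Now the numbers. The setting, unless another is named: electronic energy, ωB97M-V/def2-TZVP//B3LYP-D3(BJ)/def2-SVP, the gas phase, with a barrier measured from the reactant at its lowest located minimum. The calculation finds a barrier that comes to 25.5 kcal/mol above the reactant at its lowest located minimum, in electronic energy at ωB97M-V/def2-TZVP//B3LYP-D3(BJ)/def2-SVP in the gas phase. The blind forecast of 18.0 kcal/mol for the barrier in electronic energy above the reactant at its lowest located minimum at ωB97M-V/def2-TZVP//B3LYP-D3(BJ)/def2-SVP in the gas phase lies 7.5 kcal/mol under the calculated value.

Next, the same saddle point in other kinds of energy. With zero-point energy included, the step has a barrier that comes to 24.7 kcal/mol above the reactant at its lowest located minimum, in electronic energy with zero-point energy at ωB97M-V/def2-TZVP//B3LYP-D3(BJ)/def2-SVP in the gas phase. Enthalpy gives a barrier that comes to 24.4 kcal/mol above the reactant at its lowest located minimum, in enthalpy at ωB97M-V/def2-TZVP//B3LYP-D3(BJ)/def2-SVP in the gas phase. Harmonic free energy comes out as a barrier that comes to 25.4 kcal/mol above the reactant at its lowest located minimum, in free energy (harmonic, 1 atm) at ωB97M-V/def2-TZVP//B3LYP-D3(BJ)/def2-SVP in the gas phase. Switching the standard state gives a barrier that comes to 25.4 kcal/mol above the reactant at its lowest located minimum, in free energy (harmonic, 1 M) at ωB97M-V/def2-TZVP//B3LYP-D3(BJ)/def2-SVP in the gas phase.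

Note to self on low modes: the treatment after Grimme gives each vibration an entropy between that of a harmonic oscillator and that of a free rotor, closer to the rotor the softer the vibration, while zero-point energy and enthalpy stay harmonic. With that treatment the step shows a barrier that comes to 25.2 kcal/mol above the reactant at its lowest located minimum, in free energy (low modes after Grimme, 1 atm) at ωB97M-V/def2-TZVP//B3LYP-D3(BJ)/def2-SVP in the gas phase. Its counterpart at the other standard state is a barrier that comes to 25.2 kcal/mol above the reactant at its lowest located minimum, in free energy (low modes after Grimme, 1 M) at ωB97M-V/def2-TZVP//B3LYP-D3(BJ)/def2-SVP in the gas phase.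

Last question: where does the step lead? The path shows a reaction energy of -23.9 kcal/mol between the minima at the two ends of the path, in electronic energy at B3LYP-D3(BJ)/def2-SVP in the gas phase. The path also shows a reaction energy of -16.3 kcal/mol between the minima at the two ends of the path, in electronic energy at ωB97M-V/def2-TZVP//B3LYP-D3(BJ)/def2-SVP in the gas phase. The two species have a reaction energy of -17.0 kcal/mol between the reactant and the product, each at its lowest located minimum, in electronic energy at ωB97M-V/def2-TZVP//B3LYP-D3(BJ)/def2-SVP in the gas phase. The blind forecast of -24.0 kcal/mol for the reaction energy in electronic energy between the reactant and the product, each at its lowest located minimum at ωB97M-V/def2-TZVP//B3LYP-D3(BJ)/def2-SVP in the gas phase lies 7.0 kcal/mol under the calculated value.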